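`O=[C:1]=[CH:9]Cl.CO[C:3](OC)=[CH2:2]`

Bonds to make, C9-C2 and C1-C3, and double bonds to lose, C9-C1 and C3-C2, in `O=[C:1]=[CH:9]Cl.CO[C:3](OC)=[CH2:2]>>CO[C:3]1(OC)[C:1](=O)[C@H:9](Cl)[CH2:2]1`. The step drawn here, read from left to right, is a [2+2] cycloaddition of a ketene with an alkene to a cyclobutanone. On the left, `O=[C:1]=[CH:9]Cl` is chloroketene: C1 is the central carbon, double-bonded to oxygen and to C9, and C9 carries a chlorine and a hydrogen. Its partner `CO[C:3](OC)=[CH2:2]` has a double bond between C3, which carries two methoxy groups, and C2, a methylene end. On the right stands one molecule, `CO[C:3]1(OC)[CH2:2][C@@H:9](Cl)[C:1]1=O`, a four-membered carbon ring bearing a ketone. The new bond C9-C2 joins the chlorine-bearing carbon to the methylene end. The new bond C1-C3 joins the carbonyl carbon to the carbon with the two methoxy groups. C9-C1 and C3-C2 are single bonds on this side. In the product, C1 is a ring ketone carbon flanked by C9 and C3, and C2 is a ring methylene between C9 and C3. C9 bears chlorine, one hydrogen and two ring bonds, and it is drawn as a stereocentre with one configuration. Each reaction energy is taken between the separate, relaxed molecules of the two sides; the geometries come from B3LYP-D3(BJ)/def2-SVP and stay the same at both levels; the comparison is of electronic energies in the gas phase. At M06-2X/def2-TZVP this step's reaction energy is -27.2 kcal/mol; at ωB97M-V/def2-TZVP it is -30.4 kcal/mol: a shift of -3.2 kcal/mol. Over 85 counted steps of this class, the shift has a median of -2.9 kcal/mol, eight of ten from -3.6 kcal/mol to -2.5 kcal/mol; this step, one of those counted, lies inside that span. Given a further step of the class, its reaction energy at M06-2X/def2-TZVP less 2.9 kcal/mol stands for the one at ωB97M-V/def2-TZVP, give or take 0.7 kcal/mol, as far as that span reaches from the median; that margin is on the change of level alone. Applied to this step, the rule turns -27.2 kcal/mol into -30.1 kcal/mol (less 2.9 kcal/mol), where ωB97M-V/def2-TZVP gives -30.4 kcal/mol; 0.3 kcal/mol apart, inside the margin.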